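Start from the frontier orbitals of the two molecules: partner A is `C[C:4]#[C:6]C`, which bears C4 and C6, and partner B is `[OH:2][S:3]C(F)F`, which bears O2, S3 and H2. Partner A has the HOMO of partner A at -6.8 eV at B3LYP-D3(BJ)/def2-SVP and the LUMO of partner A at 1.5 eV at B3LYP-D3(BJ)/def2-SVP. Partner B has the HOMO of partner B at -7.1 eV at B3LYP-D3(BJ)/def2-SVP and the LUMO of partner B at -1.0 eV at B3LYP-D3(BJ)/def2-SVP. Which pairing of an occupied with an empty orbital lies closer in energy? The gap from the HOMO of partner A to the LUMO of partner B at B3LYP-D3(BJ)/def2-SVP, 5.8 eV, is smaller than the gap from the HOMO of partner B to the LUMO of partner A at B3LYP-D3(BJ)/def2-SVP, 8.6 eV.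

Now the step as drawn: `C[C:4]#[C:6]C.FC(F)[S:3][OH:2]>>C/[CH:4]=[C:6](\C)[S@:3](C(F)F)=[O:2]`. As drawn, from left to right, this step is a syn addition of a sulfenic acid to an alkyne over five centres, giving the vinyl sulfoxide.

Reading the drawing: C4 and C6 are the two ends of the triple bond, and each carries a methyl group. S3 carries the difluoromethyl group and O2, and H2 is bonded to O2. Two bonds form, C4-H2 and C6-S3, and one breaks, O2-H2. The triple bond ends up as a double bond, and O2 stays on S3 in the product, with O2-S3 going from a single to a double bond. So the hydrogen has to travel from oxygen to carbon while sulfur attaches to the other alkyne carbon. Open questions: how far has each bond come at the saddle point, how do the two bonds to H2 change relative to each other, what does it cost to bend each partner into shape, and how high is the barrier?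

The bond orders are of Wiberg's kind, in the IAO basis and the charges are IAO charges, at B3LYP-D3(BJ)/def2-SVP. The saddle point has C4-H2 at 1.36 Å and C6-S3 at 2.46 Å and O2-H2 at 1.24 Å at the transition state, and the reactant side starts from O2-H2 at 0.98 Å at the reactant end of the path. Its bond orders are a C4-H2 bond order of 0.43 at the transition state, a C6-S3 bond order of 0.32 and an O2-H2 bond order of 0.45. The three forming and breaking bonds have made 43% of their change in bond order on average, and the transition state is central. Along the path O2-H2 and C4-H2 change together, and O2-H2 and C4-H2 are about equally far along at the transition state. For the path as a whole, along the path the bonds change in one stage.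

Next, the cost of reaching this shape. Unless something else is named, an energy here is a free energy (low modes after Grimme, 1 M) at ωB97M-V/def2-TZVP on geometries from B3LYP-D3(BJ)/def2-SVP in the gas phase and a barrier is counted from the separated molecules. Each partner has its own distortion bill: the electronic distortion energy of partner A at B3LYP-D3(BJ)/def2-SVP in the gas phase, 18.7 kcal/mol, is smaller than that of partner B, 29.6 kcal/mol. Bringing in the interaction between the distorted partners, the 18.7 kcal/mol of electronic energy to distort partner A, the 29.6 kcal/mol of electronic energy to distort partner B and the electronic interaction energy of -36.4 kcal/mol between them add up to the barrier of 11.9 kcal/mol in electronic energy above the separated molecules at B3LYP-D3(BJ)/def2-SVP in the gas phase.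

How high is the barrier in free energy? The calculation gives a 27.8 kcal/mol barrier at ωB97M-V/def2-TZVP//B3LYP-D3(BJ)/def2-SVP in the gas phase, in free energy (low modes after Grimme, 1 M), above the separated molecules. And where does the step end? Between its two sides stands a reaction energy of -11.0 kcal/mol at ωB97M-V/def2-TZVP//B3LYP-D3(BJ)/def2-SVP in the gas phase, in free energy (low modes after Grimme, 1 M), between the separate, relaxed molecules of the two sides.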